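`[N-:5]=[N+:7]=[O:9].CC(C)(C)[CH:2]=[CH2:8]>>CC(C)(C)[C@H:2]1[N:5]=[N:7][O:9][CH2:8]1`

`[N-:5]=[N+:7]=[O:9].CC(C)O[CH:2]=[CH2:8]>>CC(C)O[C@@H:2]1[N:5]=[N:7][O:9][CH2:8]1`

The two reactions shown share their class: either one, taken from left to right as drawn, is a 1,3-dipolar cycloaddition of nitrous oxide to an alkene.

The single change between the two structures is the group on C2: a tert-butyl group in the tert-butyl member, and an isopropoxy group, joined through its oxygen, in the isopropoxy member. On the left-hand side of each reaction stand two separate molecules: nitrous oxide, as the chain of N5, N7 and O9, and the alkene with its double bond C8-C2, where C8 is the methylene end. On the right-hand side stands one molecule, a five-membered ring of C2, N5, N7, O9 and C8. The ring has two bonds that the left-hand side does not have: O9-C8 and N5-C2. C8-C2 drops to a single bond, and so does O9-N7. The formal charges on N5 and N7 are gone. On both sides the changed group sits directly on C2, an atom whose bonds change; on the right-hand side, C2 is a ring atom bonded to N5 and C8.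

A reaction energy is, for both members, the difference between the separate, relaxed molecules of the two sides, left-hand side subtracted from right-hand side; the structures of reactants and products were optimised once, in the gas phase, and both media use them; only the medium changes; the reaction energies stay electronic and at B3LYP-D3(BJ)/def2-SVP; a difference of 1.0 kcal/mol or less is too close to call; above that, the lower reaction energy is the more negative or less positive one.

In the gas phase the reaction energy of the tert-butyl member is -9.3 kcal/mol and that of the isopropoxy member -5.2 kcal/mol; the difference comes to 4.1 kcal/mol, and the lower value belongs to the tert-butyl member.

For the reaction energy in a conductor-like polarizable continuum model of acetonitrile the calculation returns -12.0 kcal/mol for the tert-butyl member and -7.0 kcal/mol for the isopropoxy member; the difference comes to 5.0 kcal/mol, and the lower value belongs to the tert-butyl member.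

On paper, the isopropoxy member's reaction forwards and the tert-butyl member's backwards add up to an exchange, whose energy is the isopropoxy member's reaction energy less the tert-butyl member's.

As the medium changes, the tert-butyl member's reaction energy shifts by -2.7 kcal/mol, the isopropoxy member's by -1.8 kcal/mol; that takes the difference from +4.1 kcal/mol to +5.0 kcal/mol: a change of 0.9 kcal/mol.

Within the class (242 counted pairs from 211 reactions), this change of medium shifts a reaction energy by 1.8 kcal/mol and the difference within a pair by 0.6 kcal/mol, median sizes; in eight pairs out of ten the difference changes by at most 1.3 kcal/mol; of 177 pairs with a lower member in the gas phase, that member is still the lower in the conductor-like model of acetonitrile in 161, the other one in 1, and the call is too close in 15; the pairs counted for the class include this pair.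

For one more pair from the class, estimate the difference in the conductor-like model of acetonitrile by the one in the gas phase; eight times out of ten the two lie within 1.3 kcal/mol; of the 177 ranked pairs the ranking survives in 161; single reaction energies are shifted at least twice as much, 1.8 kcal/mol against 0.6 kcal/mol in the median; whether the continuum model is right in itself, these counts do not say.

This pair's own difference changes by 0.9 kcal/mol between the two settings, within the rule's 1.3 kcal/mol; in the gas phase as in the conductor-like model of acetonitrile, the lower reaction energy belongs to the tert-butyl member.

How often such an estimate holds was counted on some computed cases of the class; for further cases it may hold less often.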